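`O=[C:6]1[N:3]=[C:2](O)N[CH2:7]1`

The bonds of this step change in a ring of four reacting atoms at the saddle point, C2, N3, C6 and C7, in this reaction: `O=[C:6]1[N:3]=[C:2](O)N[CH2:7]1>>O=[C:6]=[N:3][C@:2]1(O)N[CH2:7]1`. The steps of one class all share one pattern of changing bonds between the same elements; in this step a carbon-carbon bond forms, a carbon-carbon bond breaks, a carbon-nitrogen single bond becomes a double bond and a carbon-nitrogen double bond becomes a single bond; the members are steps that start from one molecule, taken from two public data sets and computed anew. The class takes in which changing bonds share an atom and leaves out all else in a structure; in size the members go up to 10 non-hydrogen atoms.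

What is the starting molecule? It is a five-membered ring of C2, N3, C6, C7 and one further nitrogen, which carries a hydrogen and links C2 to C7. C6 is a carbonyl carbon bonded to N3 and C7. C7 is a methylene carbon. C2 bears a hydroxyl group and is doubly bonded to N3.

Which bonds change at C7? C7-C6 breaks and the five-membered ring opens there; C7-C2 forms.

Which bonds change at N3? C6-N3 rises to a double bond and C2-N3 drops to a single bond.

What is new in the product? It holds a three-membered ring of C2, C7 and the nitrogen that links them. C6 is now the carbon of an isocyanate group, doubly bonded to its oxygen and to N3, and that group is attached to C2 through N3. C2 now bears four single bonds, to the hydroxyl oxygen, N3, C7 and the ring nitrogen.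

Both barriers count from the minimum at the reactant end of the path, at B3LYP-D3(BJ)/def2-SVP in the gas phase, with geometries and harmonic frequencies of that level; in this class one molecule passes through the saddle point. The energy that vibrations keep at absolute zero, the zero-point energy, differs between starting point and saddle point: that difference is added to the electronic barrier. With zero-point energy the barrier of this step reads 76.9 kcal/mol, in electronic energy 79.7 kcal/mol: they differ by the correction, -2.8 kcal/mol. In the 139 steps counted for this class the median correction is -2.6 kcal/mol, four in five from -3.7 kcal/mol to -1.7 kcal/mol; this step's correction lies inside that range. An estimate for a further step of the class: its electronic barrier with 2.6 kcal/mol taken off, give or take 1.1 kcal/mol; at least four counted steps in five bear that out. On this step the rule predicts 77.1 kcal/mol, the calculation finds 76.9 kcal/mol, 0.2 kcal/mol away, inside the margin.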